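The starting structure is `C[Si](C)(C)[C:4]([CH2:2][CH2:6][CH:8]=[CH2:5])=[CH2:1]`, a chain of six carbons with a double bond at each end. A trimethylsilyl group sits on C4, which is joined to the methylene ends C1 and C2. C8 carries only a hydrogen and is joined to C6 and C5. The two inner methylene carbons, C2 and C6, are linked by a single bond.

Which bonds must change? The whole step reads `C[Si](C)(C)[C:4]([CH2:2][CH2:6][CH:8]=[CH2:5])=[CH2:1]>>C[Si](C)(C)[C:4](=[CH2:2])[CH2:1][CH2:5][CH:8]=[CH2:6]`. C5-C1 forms and C6-C2 breaks. C4-C1 drops to a single bond while C2-C4 rises to a double bond, and on the other side C5-C8 drops to a single bond while C8-C6 rises to a double bond. The silyl group stays on C4, and the product `C=CCCC(=C)[Si](C)(C)C` is the same compound as the reactant with its labels shifted.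

Where is the fork? Both paths change the same bonds, and in both the reacting atoms form a ring of six atoms at the transition state. One path goes by the name chair, the other by the name boat.

The forecaster pictured the two three-carbon parts as staggered in the chair and eclipsed in the boat. It reasoned that the boat would bring the hydrogens on the four methylene ends closer and would set C4 and C8 over each other with a repulsion between their p orbitals. The forecaster thought that the silyl group, standing on a carbon that neither gains nor loses a bond, should shift the difference between the two shapes only slightly. The forecaster expected that the chair path would have the lower barrier by the usual gap of the parent diene.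

A word on the energies: what follows is electronic energy at ωB97M-V/def2-TZVP on geometries from B3LYP-D3(BJ)/def2-SVP in the gas phase wherever nothing else is named, with each barrier counted from the reactant at its lowest located minimum. As to which path lies below the other, the blind forecast that the chair path would have the lower barrier holds: the barrier in electronic energy above the reactant at its lowest located minimum at ωB97M-V/def2-TZVP//B3LYP-D3(BJ)/def2-SVP in the gas phase on the chair path, 36.8 kcal/mol, is lower than that on the boat path, 46.3 kcal/mol. On the size of the gap, the blind forecast of 7.0 kcal/mol for the gap by which the chair path would lie below the other, both barriers taken in electronic energy above the reactant at its lowest located minimum at ωB97M-V/def2-TZVP//B3LYP-D3(BJ)/def2-SVP in the gas phase, came out 2.5 kcal/mol too small.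

What does the verdict on the two paths come to? In the calculation, the chair path is favoured over the boat path, of the paths computed, and the barrier in electronic energy above the reactant at its lowest located minimum at ωB97M-V/def2-TZVP//B3LYP-D3(BJ)/def2-SVP in the gas phase of the chair path lies 9.5 kcal/mol below that of the boat path. Reactant and product being one compound, the reaction energy in electronic energy between the separate, relaxed molecules of the two sides at ωB97M-V/def2-TZVP//B3LYP-D3(BJ)/def2-SVP in the gas phase on the boat path, 0.0 kcal/mol, and that on the chair path, 0.0 kcal/mol, are about the same.

How do the two saddle points look? The optimised chair structure has lengths of 2.07 Å for C5-C1 and 2.06 Å for C6-C2 at the chair transition state. The boat structure has lengths of 2.22 Å for C5-C1 and 2.22 Å for C6-C2 at the boat transition state. Side by side, C5-C1 at the chair transition state, 2.07 Å, is shorter than that bond at the boat transition state, 2.22 Å, and C6-C2 at the boat transition state, 2.22 Å, is longer than that bond at the chair transition state, 2.06 Å.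

How far have the two bonds come? Here the bond orders are of Wiberg's kind, in the IAO basis, at B3LYP-D3(BJ)/def2-SVP. On the chair path, C5-C1 stands at 50% of its change in bond order at the chair transition state and C6-C2 stands at 50% of its change in bond order. On the boat path, C5-C1 stands at 40% of its change in bond order at the boat transition state and C6-C2 stands at 60% of its change in bond order. By their position along the path, the transition state is central in both paths.

Does the C5-C1 distance at the transition state go along with the barrier?

In this pair the lower barrier in electronic energy above the reactant at its lowest located minimum at ωB97M-V/def2-TZVP//B3LYP-D3(BJ)/def2-SVP in the gas phase goes with the shorter C5-C1 distance at the transition state.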